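Question: for the ring-forming addition `CC(=O)O/[CH:6]=[CH:2]/[CH:9]=[CH2:5].N#C/[CH:7]=[CH:8]/Cl>>CC(=O)O[C@@H:6]1[CH:2]=[CH:9][CH2:5][C@@H:8](Cl)[C@@H:7]1C#N`, how high is the barrier, how long are the two new bonds at the saddle point, and where on the path does the saddle point lie?

The forecaster could see the drawn structures, the list of bonds that change, the level and the medium. It saw no number of the calculation. What the drawings show is this: partner A is `[CH2:5]=[CH:9]/[CH:2]=[CH:6]/OC(C)=O`, which bears C2, C5, C6 and C9, and partner B is `N#C/[CH:7]=[CH:8]/Cl`, which bears C7 and C8. In partner A the acetoxy group stands on C6, and the chain runs from C6 over C2 and C9 to the methylene end C5. In partner B the cyano group stands on C7 and the chlorine on C8. The bonds C5-C8 and C6-C7 form. A six-membered carbon ring is what the product shows as drawn. Within it C9-C2 rises to a double bond. C5-C9 drops to a single bond, C2-C6 drops to a single bond, and C8-C7 drops to a single bond.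

The forecaster reasoned that the acetoxy oxygen would donate into the chain of partner A and that C5 should therefore be its most nucleophilic carbon. It reasoned that the cyano group would withdraw from partner B and that C8 should therefore be the most electrophilic carbon there. From this pairing the forecaster expected a tighter contact at C5-C8 and a wider gap at C6-C7 at the saddle point. It thought that the substituents near the forming bonds should push the wider gap wider still. For the barrier, the forecaster judged the cyano group to be a moderate activator and expected some further help from the acetoxy group. Against this it reasoned that the chlorine would activate weakly and that partner A would have to pay for the shape needed to close the ring. With the new bonds expected to be long and both partners expected to be only partly distorted, the forecaster pictured a saddle point near the start of the path.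

Now the calculation, beginning with geometry. In the calculation the path runs in one stage, and the reacting atoms form a ring of six atoms in the endo arrangement at the saddle point. The optimised saddle point has C5-C8 measuring 2.13 Å at the transition state. On this length, the forecast of 2.12 Å for C5-C8 is 0.01 Å shorter than the calculated value and counts as a hit. The other new bond appears as C6-C7 measuring 2.39 Å. The forecast of 2.50 Å for C6-C7 is 0.11 Å longer than the calculated value and counts as a hit. At the far end of the path the ring is closed, with C5-C8 measuring 1.52 Å at the product end of the path and C6-C7 measuring 1.55 Å.

The energy comes next, and a convention is needed: unless something else is named, an energy here is an enthalpy at ωB97M-V/def2-TZVP on geometries from B3LYP-D3(BJ)/def2-SVP in the gas phase, and a barrier is counted from the separated molecules. The cost of reaching the saddle point can be split between the two molecules: the 18.9 kcal/mol of electronic energy to distort partner A, the 12.5 kcal/mol of electronic energy to distort partner B and the electronic interaction energy of -20.1 kcal/mol between them add up to the barrier of 11.3 kcal/mol in electronic energy above the separated molecules at B3LYP-D3(BJ)/def2-SVP in the gas phase. The climb also depends on the method: with the saddle point and the minima on both sides kept as optimised at B3LYP-D3(BJ)/def2-SVP, the barrier in enthalpy above the separated molecules in the gas phase comes to 12.2 kcal/mol at B3LYP-D3(BJ)/def2-SVP, 23.1 kcal/mol at B3LYP/6-31G(d), 18.5 kcal/mol at M06-2X/def2-TZVP, 10.6 kcal/mol at PBE0-D3(BJ)/def2-SVP and 18.9 kcal/mol at ωB97M-V/def2-TZVP. As to the height of the barrier, the blind forecast of 20.0 kcal/mol for the barrier in enthalpy above the separated molecules at ωB97M-V/def2-TZVP//B3LYP-D3(BJ)/def2-SVP in the gas phase lies 1.1 kcal/mol over the calculated value and counts as a hit. The ring closure as a whole comes out with a -44.6 kcal/mol reaction energy in enthalpy between the separate, relaxed molecules of the two sides at ωB97M-V/def2-TZVP//B3LYP-D3(BJ)/def2-SVP in the gas phase.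

What remains is the place of the saddle point on the path, which is read from how far the bonds have changed. A word on terms: by bond order is meant the Wiberg bond order in the IAO basis, by charge the IAO charge, at B3LYP-D3(BJ)/def2-SVP. For the two new bonds, C5-C8 stands at 42% of its change in bond order at the transition state, and C6-C7 stands at 28% of its change in bond order. Over both, on average the two forming bonds stand at 35% of their change in bond order. Regarding the position, the blind forecast that the transition state would be early holds: this is an early transition state.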